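`O=C(O)[C@H:3]1[CH-:5][N@H+:9]1O`

The bonds that change here are N9-C3 and C5-C3, in `O=C(O)[C@H:3]1[CH-:5][N@H+:9]1O>>O=C(O)/[CH:3]=[CH:5]\[NH:9]O`. Sorted by what happens to the bonds, this step stands with steps that start from one molecule, from a public data set, recomputed alike, in which likewise a carbon-nitrogen bond breaks and a carbon-carbon single bond becomes a double bond. The class takes in which changing bonds share an atom and leaves out all else in a structure; in size the members go up to 10 non-hydrogen atoms. The reactant is one molecule, neutral overall, with two formal charges in it. It is a three-membered ring of two carbons and one nitrogen. C3 is the ring carbon with a carboxylic acid group and one hydrogen, and it is drawn as a defined stereocentre. C5 is the ring carbon with the formal negative charge, and its one substituent outside the ring is a hydrogen. N9 is the ring nitrogen with the formal positive charge; it bears one hydrogen and a hydroxyl group, and its configuration is drawn too. The two charges sit on neighbouring ring atoms, C5 and N9, and C3 is bonded to both. N9-C3 breaks, which opens the ring. C5-C3 rises to a double bond. The product is an uncharged open chain, and that double bond is what is new in it, drawn with the acid group and the nitrogen cis to each other. C3 now bears the acid group and one hydrogen, C5 bears one hydrogen and N9, and N9 is a neutral nitrogen bearing one hydrogen and the hydroxyl group. On geometries from B3LYP-D3(BJ)/def2-SVP throughout: electronic energies in the gas phase, with barriers from the minimum at the reactant end of the path. Between B3LYP-D3(BJ)/def2-SVP and ωB97M-V/def2-TZVP this step's barrier moves by +3.6 kcal/mol: from 5.5 kcal/mol to 9.1 kcal/mol. The class's own record, 87 steps computed alike: a median move of +2.2 kcal/mol, eight of ten from +0.6 kcal/mol to +4.3 kcal/mol: this step lies inside that span. Add the class's median to a barrier at B3LYP-D3(BJ)/def2-SVP: in eight of ten or more of these steps the sum lay within 2.1 kcal/mol of the barrier at ωB97M-V/def2-TZVP; on a next step of the class allow for as much. With nothing added this step's barriers at B3LYP-D3(BJ)/def2-SVP and at ωB97M-V/def2-TZVP lie 3.6 kcal/mol apart; once the median is added the distance is 1.4 kcal/mol (the sum: 7.7 kcal/mol): within the allowance. This step is one of the 87 steps counted.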